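Student: How close can somebody come to the barrier and the transition state of this dehydration when only the drawn structures are at hand?

Tutor: Let us begin with what the forecaster could see, and what not. It had the reactant `N[C:4](=[CH:7][NH:6][CH2:3][OH:2])[NH2:1]`, the two products `[NH2+]=[C:4](/[CH:7]=[NH+:6]/[CH2-:3])[NH-:1]` and `[OH2:2]`, the bonds that change, the method and the medium. It had no energy, no length and no bond order. From the drawings anyone can read the event itself. The hydroxyl oxygen O2 sits on the methylene carbon C3, and C3-O2 breaks. H1 leaves the amino nitrogen N1, N1-H1 breaks, and O2-H1 forms, so that water departs. The reacting atoms close a ring of seven atoms. The organic product is drawn with separated formal charges.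

The forecaster reasoned that a product with separated charges in the gas phase would lie high above the neutral reactant. It reasoned that a transition state leading there should be polarized and late. In the forecaster's view N1 was a weak acid, and O2 was thought to be only a moderate base until its bond to carbon had largely gone. The forecaster concluded that the carbon-oxygen bond should be strongly stretched at the saddle point. It expected the new bond from oxygen to hydrogen to be fairly short but still unfinished. The forecaster judged hydroxide a poor leaving group with only a remote internal proton, and it expected a high barrier.

Now the geometry. For the new bond the calculation gives O2-H1 measuring 1.08 Å at the transition state; the forecast of 1.15 Å for O2-H1 is 0.07 Å longer than the calculated value and counts as a hit. For the bond to the leaving oxygen the calculation gives C3-O2 measuring 2.15 Å; the forecast of 2.05 Å for C3-O2 is 0.10 Å shorter than the calculated value and counts as a hit. The third bond of the set appears with N1-H1 measuring 1.51 Å.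

How far have the bonds come? A word on the quantities used: charges are IAO charges and bond orders are Wiberg bond orders in the IAO basis, at B3LYP-D3(BJ)/def2-SVP. According to the calculation, O2-H1 stands at 85% of its change in bond order at the transition state, and N1-H1 stands at 85% of its change in bond order. For the bond to carbon, C3-O2 stands at 72% of its change in bond order. Across the set, on average the three forming and breaking bonds stand at 81% of their change in bond order. On the position of the saddle point: the blind forecast that the transition state would be late holds: the saddle point is late.

What remains is the height of the climb. The convention is this: barriers are counted from the minimum at the reactant end of the path; unless something else is named they are given in electronic energy, in the gas phase, at ωB97M-V/def2-TZVP//B3LYP-D3(BJ)/def2-SVP. The products end is reached with a reaction energy of 13.7 kcal/mol in electronic energy between the minima at the two ends of the path at ωB97M-V/def2-TZVP//B3LYP-D3(BJ)/def2-SVP in the gas phase. For the step itself the calculation gives a barrier of 36.9 kcal/mol in electronic energy above the minimum at the reactant end of the path at ωB97M-V/def2-TZVP//B3LYP-D3(BJ)/def2-SVP in the gas phase. On the barrier: the blind forecast of 46.0 kcal/mol for the barrier in electronic energy above the minimum at the reactant end of the path at ωB97M-V/def2-TZVP//B3LYP-D3(BJ)/def2-SVP in the gas phase lies 9.1 kcal/mol over the calculated value.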